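Student: In `[H]/N=[C:5](/N)[CH:7](N=C)[CH2:8][NH2:1]>>C=N[CH:7]=[CH2:8].N=[C:5](N)[NH2:1]`, which bonds go in what sequence, where does the saddle point lie, and how high is it?

Start with what the drawing shows. The reactant is `[H]/N=[C:5](/N)[CH:7](N=C)[CH2:8][NH2:1]`. C5 is the amidine carbon: it bears an imine nitrogen and an amino group, and its remaining bond goes to C7. C7 carries one hydrogen, the nitrogen of a methylene imine group, and the methylene carbon C8. C8 in turn bears the free amino nitrogen N1. The products are `C=N[CH:7]=[CH2:8]` and `N=[C:5](N)[NH2:1]`. Comparing the two sides, C5-N1 forms, C5-C7 breaks, N1-C8 breaks, and C7-C8 rises to a double bond. The amino group therefore ends up on C5, and C5 leaves the carbon chain. The reacting atoms C5, C7, C8 and N1 form a ring of four atoms at the transition state.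

Someone who saw only these structures made a forecast. The forecaster reasoned that C5 would accept a nucleophile readily and that N1 would be a good one. It therefore expected C5-N1 to start changing ahead of C5-C7. The forecaster thought that C5 would then carry too many groups, so that C5-C7 should give way with N1-C8 loosening in that same phase. An addition-like portion and a fragmentation-like portion would thus make a path in two stages. The forecaster argued that cutting two single bonds through a small ring should be costly, but it expected the two stabilised products to keep the cost down. It judged that the saddle point should be central, since the new bond would be largely made with the carbon-carbon bond only partly cut.

Now walk along the computed path. Two conventions are needed: unless something else is named, an energy here is an electronic energy at B3LYP-D3(BJ)/def2-SVP in the gas phase, and a barrier is counted from the minimum at the reactant end of the path, and bond orders are Wiberg bond orders in the IAO basis and charges are IAO charges.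

Look at the top of the path and read all three forming or breaking bonds of the ring side by side: at 49% of the stretch of the path in which the bonds change the electronic energy at B3LYP-D3(BJ)/def2-SVP in the gas phase is 61.9 kcal/mol above the minimum at the reactant end of the path, with C5-N1 at 1.60 Å (bond order 0.74), C5-C7 at 2.28 Å (0.26), N1-C8 at 1.52 Å (0.89). As for its place, the transition state comes at 49% of the stretch of the path in which the bonds change. On that location, the blind forecast that the transition state would be central holds: judged by how far the bond changes have come, the transition state is central.

Beyond the top, the bond to watch is the one that still ties N1 to the chain, and also what is left between C5 and C7: at 75% of the stretch of the path in which the bonds change the electronic energy at B3LYP-D3(BJ)/def2-SVP in the gas phase is 57.5 kcal/mol above the minimum at the reactant end of the path, with C5-N1 at 1.48 Å (bond order 0.91), C5-C7 at 2.69 Å (0.02), N1-C8 at 1.73 Å (0.57).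

What about the sequence? The calculation finds that along the path C5-N1 changes before N1-C8, and along the path N1-C8 lags behind C5-C7. The forecast that N1-C8 would loosen together with C5-C7 therefore does not hold. For the pair of bonds at C5, the blind forecast that C5-N1 would change before C5-C7 along the path stays open: the calculation does not settle it. The forecast that the path would run in two stages does not hold: along the path the bonds change in one stage.

That leaves the height. The climb comes out as a 61.9 kcal/mol barrier in electronic energy above the minimum at the reactant end of the path at B3LYP-D3(BJ)/def2-SVP in the gas phase. An energy evaluated on the same geometries yields a 67.9 kcal/mol barrier in electronic energy above the minimum at the reactant end of the path at ωB97M-V/def2-TZVP//B3LYP-D3(BJ)/def2-SVP in the gas phase. Concerning the height, the blind forecast of 44.0 kcal/mol for the barrier in electronic energy above the minimum at the reactant end of the path at B3LYP-D3(BJ)/def2-SVP in the gas phase was 17.9 kcal/mol too low.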